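The forecaster's first thought on seeing `FC(F)(F)[C:8]([CH:10]=[C:9]=[O:3])=[O:6].COCC[CH:7]=[O:5]>>COCC[C@@H:7]1[O:6][C:8](C(F)(F)F)=[CH:10][C:9](=[O:3])[O:5]1` went to the central ketene carbon. The step drawn here, read from left to right, is a [4+2] cycloaddition of an alpha-oxoketene with a carbonyl compound to a 1,3-dioxin-4-one. Partner A is `[O:3]=[C:9]=[CH:10][C:8](=[O:6])C(F)(F)F`, which bears O3, O6, C8, C9 and C10, and partner B is `COCC[CH:7]=[O:5]`, which bears O5 and C7. Reading the drawing: two bonds form, O6-C7 and C9-O5. The product is a six-membered ring. It runs C7, O6, C8, C10, C9, O5. The trifluoromethyl group stays on C8, the methoxyethyl chain stays on C7, and O3 stays on C9 as the carbonyl oxygen.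

Now the reasoning, kept for later comparison. The forecaster reasoned that C9 was the strongly electrophilic site of partner A. The trifluoromethyl ketone conjugated through C10 should heighten that further. The aldehyde oxygen O5 should be the natural nucleophile. The forecaster expected C9-O5 to be well advanced at the transition state. The forecaster judged the ketone oxygen O6 a modest nucleophile toward the aldehyde carbon C7, and it expected O6-C7 to lag behind. The forecaster guessed a length for each of these two bonds on that footing. The forecaster concluded that the transition state would be central, with the stronger bond far along and the weaker one only beginning. The forecaster reasoned that the ketene was already built to receive this attack. The trifluoromethyl group should lower the energy of the accepting orbitals, and the barrier above the complex should be low.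

Now the saddle point itself. The optimised structure has a single imaginary frequency of 67i cm-1. Splitting that motion up, C9-O5 makes up 82% of the stretching of the two forming bonds in the imaginary mode, and O6-C7 makes up 18% of the stretching of the two forming bonds in the imaginary mode.

Next, the lengths of the two new bonds. The calculation has C9-O5 at 2.13 Å at the transition state. The forecast of 1.80 Å for C9-O5 is 0.33 Å shorter than the calculated value. For scale, the product side has C9-O5 at 1.38 Å at the product end of the path. The saddle point also shows O6-C7 at 2.44 Å at the transition state. The forecast of 2.20 Å for O6-C7 is 0.24 Å shorter than the calculated value. Its partner value in the product is O6-C7 at 1.43 Å at the product end of the path.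

How far have the two new bonds come? By bond order is meant the Wiberg bond order in the IAO basis, by charge the IAO charge, at B3LYP-D3(BJ)/def2-SVP. The computed values are a bond order of 0.19 for C9-O5 at the transition state and a bond order of 0.06 for O6-C7. Measured against the whole path, C9-O5 has made 18% of its change in bond order, and O6-C7 has made 6% of its change in bond order. The calculation also assigns a synchronicity of 0.49 at the transition state. The two forming bonds have made 12% of their change in bond order on average at the transition state. The blind forecast that the transition state would be central does not hold: the transition state is early.

The rest of the ring, from the drawing: C8-C10 rises to a double bond, while O6-C8, C10-C9 and C7-O5 each drop to a single bond. At the saddle point these read as a bond order of 1.20 for C8-C10 at the transition state, a bond order of 1.69 for O6-C8 and a bond order of 1.46 for C10-C9. The aldehyde bond stands with a bond order of 1.78 for C7-O5.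

On to the orbitals of the separate partners. The pair to note is the HOMO of partner B at -6.8 eV at B3LYP-D3(BJ)/def2-SVP and the LUMO of partner A at -2.3 eV at B3LYP-D3(BJ)/def2-SVP. The gap from the HOMO of partner B to the LUMO of partner A at B3LYP-D3(BJ)/def2-SVP, 4.5 eV, is smaller than the gap from the HOMO of partner A to the LUMO of partner B at B3LYP-D3(BJ)/def2-SVP, 7.2 eV. As for charge moving between the partners, partner A has taken up 0.11 e of charge at the transition state.

Energies last. What follows is electronic energy at PBE0-D3(BJ)/def2-SVP on geometries from B3LYP-D3(BJ)/def2-SVP in the gas phase wherever nothing else is named, with each barrier counted from the complex of the two partners. Reaching the saddle geometry costs partner A an electronic distortion energy of partner A of 10.4 kcal/mol at B3LYP-D3(BJ)/def2-SVP in the gas phase. Partner B carries an electronic distortion energy of partner B of 3.3 kcal/mol at B3LYP-D3(BJ)/def2-SVP in the gas phase. Against these stands an electronic interaction energy of -18.0 kcal/mol between the two distorted partners at the transition state at B3LYP-D3(BJ)/def2-SVP in the gas phase. Across the full path there is a reaction energy of -33.0 kcal/mol in electronic energy between the minima at the two ends of the path at PBE0-D3(BJ)/def2-SVP//B3LYP-D3(BJ)/def2-SVP in the gas phase. That leaves the height of the step. On the geometries optimised at B3LYP-D3(BJ)/def2-SVP, the saddle point's and those of the minima on both sides, the barrier in electronic energy above the complex of the two partners in the gas phase comes to 3.8 kcal/mol at B3LYP-D3(BJ)/def2-SVP, 7.0 kcal/mol at M06-2X/6-311+G(d,p), 6.3 kcal/mol at ωB97M-V/def2-TZVP, 6.7 kcal/mol at ωB97X-D/def2-TZVP and 3.2 kcal/mol at PBE0-D3(BJ)/def2-SVP. The blind forecast of 14.0 kcal/mol for the barrier in electronic energy above the complex of the two partners at PBE0-D3(BJ)/def2-SVP//B3LYP-D3(BJ)/def2-SVP in the gas phase lies 10.8 kcal/mol over the calculated value.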